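`C[CH2:8][OH:1].FC(F)(F)[C:2](C1OCCO1)=[O:3]>>C[CH:8]=[O:1].FC(F)(F)[C@H:2](C1OCCO1)[OH:3]`

`C[CH2:8][OH:1].FC(F)[C:2](C(F)(F)F)=[O:3]>>C[CH:8]=[O:1].FC(F)[C@@H:2](C(F)(F)F)[OH:3]`

The two reactions drawn here belong to one class: read from left to right, each is an uncatalysed transfer of two hydrogens from an alcohol to a carbonyl group.

The single change between the two structures lies on the ketone: the 1,3-dioxolan-2-yl member carries a 1,3-dioxolan-2-yl group on C2, and the difluoromethyl member carries a difluoromethyl group at that position. The 1,3-dioxolan-2-yl group is a saturated ring of five atoms, three carbons and two oxygens, bonded to C2 through the ring carbon that stands between the two oxygens. The difluoromethyl group is one carbon bearing two fluorines and one hydrogen. In both members, C2 also bears a trifluoromethyl group and is doubly bonded to O3. The partner in both is ethanol, in which C8 bears O1, H8 and a methyl group, and O1 bears H1. Two bonds form, H8-C2 and H1-O3, and two break, H8-C8 and O1-H1. C8-O1 rises to a double bond, and C2-O3 drops to a single bond. The group that varies stands directly on C2, an atom that gains a bond. The products are acetaldehyde and, in each member, a secondary alcohol in which C2 bears the former H8, O3, the trifluoromethyl group and the group that varies.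

Both members' barriers are counted from the separated molecules; the barriers are given in electronic energy, in the gas phase; gaps of 1.0 kcal/mol or less are left uncalled; one set of geometries, from B3LYP-D3(BJ)/def2-SVP, serves both levels.

For the 1,3-dioxolan-2-yl member the barrier at B3LYP/def2-SVP is 16.2 kcal/mol, for the difluoromethyl member it is 14.6 kcal/mol: the two lie 1.6 kcal/mol apart, and the difluoromethyl member has the lower barrier.

At B3LYP-D3(BJ)/def2-SVP the barrier is 10.0 kcal/mol for the 1,3-dioxolan-2-yl member and 9.1 kcal/mol for the difluoromethyl member: 0.9 kcal/mol apart, and so too close to call.

Going from B3LYP/def2-SVP to B3LYP-D3(BJ)/def2-SVP, the barrier of the 1,3-dioxolan-2-yl member moves by -6.2 kcal/mol, that of the difluoromethyl member by -5.5 kcal/mol: the gap (the difluoromethyl member's barrier less the 1,3-dioxolan-2-yl member's) goes from -1.6 kcal/mol to -0.9 kcal/mol and so moves by 0.7 kcal/mol.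

With 250 pairs of 226 reactions of this class counted, the same change of level moves a barrier by 5.2 kcal/mol in the median and a pair's gap by 0.6 kcal/mol, sizes without sign; eight of ten gaps move by 1.2 kcal/mol or less; 144 of the pairs have a gap that is called at B3LYP/def2-SVP: at B3LYP-D3(BJ)/def2-SVP the order is kept in 111 of these, turned round in none and too close to call in 33; this pair is one of those counted.

With a further pair of the class in view, the gap at B3LYP/def2-SVP stands for the gap at B3LYP-D3(BJ)/def2-SVP, give or take 1.2 kcal/mol in eight cases of ten; the barriers themselves move at least twice as far: 5.2 kcal/mol in the median against 0.6 kcal/mol; these numbers are on the change of level alone, not on how true either level is.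

This pair's own move of the gap, 0.7 kcal/mol, lies within the 1.2 kcal/mol that covers eight cases of ten; the difluoromethyl member has the lower barrier at B3LYP/def2-SVP; at B3LYP-D3(BJ)/def2-SVP the two are too close to call.

How often such an estimate holds was counted on some computed cases of the class; for further cases it may hold less often.

B3LYP-D3(BJ)/def2-SVP puts the barriers too low: on the same geometries ωB97M-V/def2-TZVP gives 20.1 kcal/mol for the 1,3-dioxolan-2-yl member and 19.5 kcal/mol for the difluoromethyl member.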